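`C/[N+:5]([O-:8])=[CH:6]/C1CC1.CS(=O)(=O)[C:1]#[N:4]`

One group separates the two reactions: the group on C6, which is cyclopropyl in one member and cyano in the other. The cyclopropyl member is drawn as `C/[N+:5]([O-:8])=[CH:6]/C1CC1.CS(=O)(=O)[C:1]#[N:4]>>CS(=O)(=O)[C:1]1=[N:4][C@H:6](C2CC2)[N:5](C)[O:8]1`, and the cyano member as `C/[N+:5]([O-:8])=[CH:6]/C#N.CS(=O)(=O)[C:1]#[N:4]>>CS(=O)(=O)[C:1]1=[N:4][C@@H:6](C#N)[N:5](C)[O:8]1`. Everything else is shared. In both, C6 is doubly bonded to N5, N5 carries a methyl group and O8, and N5 and O8 bear opposite formal charges. The partner in both is `CS(=O)(=O)[C:1]#[N:4]`, with its methylsulfonyl group on C1 and C1 triply bonded to N4.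

Two bonds form in each reaction, C6-N4 and O8-C1, and these close a ring of five atoms: C1, N4, C6, N5 and O8. C6-N5 drops to a single bond. N4-C1 is drawn triple in the reactant and double in the product. The varied group sits directly on a reacting atom: C6 gains a bond to N4 and keeps the group through the whole step.

What does this one exchange do to the height of the barrier? Does the bond nearest the group stand elsewhere at the transition state in one member? And where does each step end?

Energies come next. What follows is electronic energy at ωB97M-V/def2-TZVP on geometries from B3LYP-D3(BJ)/def2-SVP in the gas phase wherever nothing else is named, with each barrier counted from the separated molecules. In the calculation, from the cyano member to the cyclopropyl member the barrier in electronic energy above the separated molecules at ωB97M-V/def2-TZVP//B3LYP-D3(BJ)/def2-SVP in the gas phase goes down by 7.1 kcal/mol, from 10.2 kcal/mol to 3.1 kcal/mol.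

Each transition state holds the reacting atoms in a ring of five atoms. The group stands on C6. The bond to ask about next is C6-N4, the new bond at that atom; then comes O8-C1, whose two atoms are both unbonded to C6. How far has each come in the cyano member, how far in the cyclopropyl member, and how evenly do the two change? The bond orders are of Wiberg's kind, in the IAO basis, at B3LYP-D3(BJ)/def2-SVP. Set side by side, the two members are about the same in the mean share of their change in bond order that the two forming bonds have made, the share of its change in bond order that C6-N4 has made, the share of its change in bond order that O8-C1 has made and the synchronicity, all at the transition state. As for the place on the path, the transition state is central in both members.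

Then the end of the path. In each product, C6 is a ring carbon bearing one hydrogen and the varied group, and C1 bears the methylsulfonyl group and is double-bonded to N4. For the two steps, the reaction energy in electronic energy between the separate, relaxed molecules of the two sides at ωB97M-V/def2-TZVP//B3LYP-D3(BJ)/def2-SVP in the gas phase for the cyclopropyl member, -34.9 kcal/mol, is lower than that for the cyano member, -28.9 kcal/mol.

For the method that supplied the geometries, the barrier in electronic energy above the separated molecules at B3LYP-D3(BJ)/def2-SVP in the gas phase for the cyclopropyl member, -1.4 kcal/mol, is lower than that for the cyano member, 6.2 kcal/mol.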